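`CO[C:8]1=[CH:2][CH:6]=[CH:5][C@@H:1]1[SiH3:4]`

A methoxy group sits on C8 and a silyl group on the neighbouring ring atom C1 in `CO[C:8]1=[CH:2][CH:6]=[CH:5][C@@H:1]1[SiH3:4]>>CO[C@@:8]1([SiH3:4])[CH:2]=[CH:6][CH:5]=[CH:1]1`. The step drawn here, read from left to right, is a [1,5]-sigmatropic shift of a silyl group around a cyclopentadiene ring. The reactant is a ring of five carbon atoms, running C8, C2, C6, C5, C1 and back to C8. Its two double bonds are C8-C2 and C6-C5. C1 is the one saturated ring atom: it bears a hydrogen and the silyl group, and its ring neighbours are C8 and C5. C8 bears the methoxy group through oxygen and carries no hydrogen, whereas C2, C6 and C5 bear one hydrogen each. The silicon atom Si4 bears three hydrogens, and all three stay on it from left to right. C1 and C8 are joined by a single ring bond on both sides of the reaction, and the methoxy group stays on C8. The silyl group changes its ring carbon: Si4-C1 breaks, and Si4-C8 forms in the same step. Four ring bonds change their order. C8-C2 drops to a single bond. C2-C6 rises to a double bond. C6-C5 drops to a single bond. C1-C5 rises to a double bond. The product has C8 as its saturated ring atom, bearing the methoxy and silyl groups on one carbon, and C1 as a doubly bonded ring carbon bearing one hydrogen. On geometries from B3LYP-D3(BJ)/def2-SVP throughout: electronic energies in the gas phase, with barriers from the reactant at its lowest located minimum. -1.6 kcal/mol: by so much this step's barrier moves from B3LYP-D3(BJ)/def2-SVP, 20.9 kcal/mol, to ωB97M-V/def2-TZVP, 19.3 kcal/mol. The 212 steps of its class computed alike show -1.7 kcal/mol in the median for that change, eight of ten between -2.6 kcal/mol and -1.3 kcal/mol: this step lies inside that span. What to allow for on a next step of this class computed alike: 0.9 kcal/mol around the barrier at B3LYP-D3(BJ)/def2-SVP with the class's median added, as in eight of ten or more of these steps. Tried on this step: 19.2 kcal/mol expected, 19.3 kcal/mol found at ωB97M-V/def2-TZVP: off by 0.1 kcal/mol, inside the allowance.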